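Take the drawing first and see which groups sit at the reacting atoms: `CC(C)/[CH:5]=[CH:7]/[CH2:8][N+:1](C)(C)[O-:2]>>CC(C)[C@H:5]([CH:7]=[CH2:8])[O:2][N:1](C)C`. The step drawn here, read from left to right, is a [2,3]-Meisenheimer rearrangement of an allylic amine oxide. What sits on N1? Two methyl groups, the methylene carbon C8 and O2, with a formal positive charge on N1 and a formal negative charge on O2. What sits at the other end of the allyl chain? C5 carries an isopropyl group and one hydrogen, and a trans double bond joins it to C7, which bears one hydrogen and links on to C8. You are looking at a single molecule, neutral overall. Which bonds change? C5-O2 forms and C8-N1 breaks. C5-C7 drops to a single bond, and C7-C8 rises to a double bond. What is new in the product? O2 now links N1 to C5, and N1 and O2 carry no formal charge. C5 is a stereocentre bearing the isopropyl group, O2, one hydrogen and a vinyl group made up of C7 and C8. In the steps of this class one molecule passes through the saddle point; either barrier is a height above the reactant at its lowest located minimum; energies, harmonic frequencies and geometries are from B3LYP-D3(BJ)/def2-SVP, gas phase. The zero-point energy is the vibrational energy left at absolute zero; the saddle point's share less the starting point's is added to the electronic barrier. -1.3 kcal/mol: that is the correction of this step, whose barrier is 9.9 kcal/mol in electronic energy and 8.6 kcal/mol with zero-point energy. The corrections of 91 counted steps of the class have a median of -1.5 kcal/mol; four fifths lie from -1.9 kcal/mol to -0.9 kcal/mol; the step told here lies inside that range. A margin of 0.6 kcal/mol around the electronic barrier less 1.5 kcal/mol took in at least four in five of these steps: keep it for a further step. 9.9 kcal/mol less 1.5 kcal/mol leaves 8.4 kcal/mol; computed: 8.6 kcal/mol; the gap, 0.2 kcal/mol, lies inside the margin. On the same geometries the more reliable ωB97M-V/def2-TZVP gives this step an electronic barrier of 21.2 kcal/mol.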